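Notes to self on hydroxide plus isopropyl bromide, forecast against calculation.

On seeing the structures, the forecaster thought of a substitution in which the anion would come in at the carbon while the bromine leaves. The drawn reaction is `[OH-:3].C[CH:1](C)[Br:5]>>C[CH:1](C)[OH:3].[Br-:5]`. Two bonds change. O3-C1 forms. C1-Br5 breaks. C1 carries two methyl groups and one hydrogen beside the bromine, and the negative formal charge moves from the oxygen on the left side to the bromide on the right side.

How the forecaster got to its barrier. The forecaster reasoned that the two methyl groups on C1 would get in the way of the incoming anion. It reasoned that the polar medium would stabilise the free anion strongly, so that a barrier counted from the separated molecules would get no help from a complex formed beforehand. The forecaster judged the leaving group to be a good one and expected the charge to pass across smoothly. The barrier it expected was the cost of pushing the anion onto a secondary carbon.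

How it got to the lengths. The forecaster expected the bond to the bromine to be stretched appreciably at the saddle point. The new bond to the oxygen should still be long there, the forecaster argued, because the saddle point would be reached with the bond formation still incomplete. The forecaster concluded that breaking and making would be roughly balanced, so that the transition state would be central.

Now the calculation, item by item. Names to begin with: partner A is `[OH-:3]`, which bears O3, and partner B is `C[CH:1](C)[Br:5]`, which bears C1 and Br5. On the overall shape, the path has a single stage, and the saddle point carries a single imaginary frequency of 362i cm-1.

Geometry comes next. For the bond being made, the optimised saddle point has an O3-C1 distance of 2.46 Å at the transition state. The forecast of 2.05 Å for O3-C1 is 0.41 Å shorter than the calculated value. For reference, the same pair of atoms ends at an O3-C1 distance of 1.44 Å at the product end of the path.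

The bond to the bromine starts from a C1-Br5 distance of 2.04 Å at the reactant end of the path. At the top of the path the structure shows a C1-Br5 distance of 2.47 Å at the transition state. For this second length, the forecast of 2.50 Å for C1-Br5 is 0.03 Å longer than the calculated value and counts as a hit.

What moves in the imaginary mode? Of the stretching of the two forming and breaking bonds in the imaginary mode, O3-C1 makes up 62%.

Then the energies, and a convention is needed for them: the level is PBE0-D3(BJ)/def2-TZVP//B3LYP-D3(BJ)/ma-def2-SVP (with p functions on hydrogen) in a conductor-like polarizable continuum model of acetonitrile and the energies are given in electronic energy, unless something else is named; a barrier is counted from the separated molecules; the geometries were optimised in that medium too. I want the split into distortion and interaction written down for later. The 0.0 kcal/mol of electronic energy to distort partner A, the 11.7 kcal/mol of electronic energy to distort partner B and the electronic interaction energy of -2.8 kcal/mol between them add up to the barrier of 8.9 kcal/mol in electronic energy above the separated molecules at B3LYP-D3(BJ)/ma-def2-SVP (with p functions on hydrogen) in a conductor-like polarizable continuum model of acetonitrile. Worth keeping beside it is the effect of the medium: going from the gas phase to a conductor-like polarizable continuum model of acetonitrile at B3LYP-D3(BJ)/ma-def2-SVP (with p functions on hydrogen), both on the geometries optimised in a conductor-like polarizable continuum model of acetonitrile, in electronic energy, raises the barrier, counted from the separated molecules, by 29.1 kcal/mol. The frontier orbitals of the two partners go into the notes as well: the gap from the HOMO of partner B to the LUMO of partner A at B3LYP-D3(BJ)/ma-def2-SVP (with p functions on hydrogen), 10.0 eV, is larger than the gap from the HOMO of partner A to the LUMO of partner B at B3LYP-D3(BJ)/ma-def2-SVP (with p functions on hydrogen), 5.0 eV.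

For the whole step the calculation finds a reaction energy in electronic energy between the separate, relaxed molecules of the two sides at PBE0-D3(BJ)/def2-TZVP//B3LYP-D3(BJ)/ma-def2-SVP (with p functions on hydrogen) in a conductor-like polarizable continuum model of acetonitrile that comes to -55.4 kcal/mol.

Now the barrier itself, with every value I have for it kept side by side. With the saddle point and the minima on both sides kept as optimised at B3LYP-D3(BJ)/ma-def2-SVP (with p functions on hydrogen), the barrier in electronic energy above the separated molecules in a conductor-like polarizable continuum model of acetonitrile comes to 8.9 kcal/mol at B3LYP-D3(BJ)/ma-def2-SVP (with p functions on hydrogen), 4.0 kcal/mol at B3LYP-D3(BJ)/def2-TZVP, 7.2 kcal/mol at ωB97M-V/def2-TZVP, 9.0 kcal/mol at ωB97X-D/def2-TZVP and 6.7 kcal/mol at PBE0-D3(BJ)/def2-TZVP. Against the last of these values, the blind forecast of 22.0 kcal/mol for the barrier in electronic energy above the separated molecules at PBE0-D3(BJ)/def2-TZVP//B3LYP-D3(BJ)/ma-def2-SVP (with p functions on hydrogen) in a conductor-like polarizable continuum model of acetonitrile lies 15.3 kcal/mol over the calculated value.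

What is left is how far the two bonds have come at the saddle point. A definition is due here: the bond orders are of Wiberg's kind, in the IAO basis and the charges are IAO charges, at B3LYP-D3(BJ)/ma-def2-SVP (with p functions on hydrogen). The structure at the top has O3-C1 with a bond order of 0.21 at the transition state and C1-Br5 with a bond order of 0.49. Turned into progress, O3-C1 has covered 20% of the way to its product bond order, and C1-Br5 has covered 45% of the way to its product bond order. By this measure breaking is ahead of making, so the two are less balanced than the forecaster expected. On average the two forming and breaking bonds stand at 33% of their change in bond order. The charge that has crossed over by then is also on file: partner A has given up 0.18 e of charge at the transition state. On where the saddle point lies along the path, the blind forecast that the transition state would be central does not hold: the transition state is early.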